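The forecaster pictured the whole change from one drawing: `CC/[CH:9]=[N+:8](/C)[CH2-:7].c1ccc([C:4]#[CH:5])nc1>>CC[C@H:9]1[N:8](C)[CH2:7][CH:5]=[C:4]1c1ccccn1`. The step drawn here, read from left to right, is a 1,3-dipolar cycloaddition of an azomethine ylide to an alkyne. Partner A is `[CH2-:7]/[N+:8](C)=[CH:9]\CC`, which bears C7, N8 and C9, and partner B is `[CH:5]#[C:4]c1ccccn1`, which bears C4 and C5. As drawn, C7 is a bare methylene end and C9 carries the ethyl group, while C4 carries the pyridyl ring and C5 carries a hydrogen. The new bonds are C9-C4 and C7-C5, and they close a five-membered ring.

The forecaster reasoned that C7 carried the larger share of the nucleophilic character. The ethyl group on C9 should make that end slightly less exposed. The forecaster argued that C5 should be the better electrophilic site, since negative charge developing at C4 would spread into the pyridyl ring. The forecaster expected C7-C5 to be the shorter forming bond at the transition state and C9-C4 to be clearly the longer one. The forecaster judged the ylide highly reactive and the conjugated alkyne a good partner. Those judgements should yield a definite figure for the barrier above the complex of the two partners. The forecaster assumed a strongly exothermic step from the two new sigma bonds. The transition state should therefore sit early on the path with both forming bonds still long.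

What has to be known first is where the two pairs of carbon atoms stand at the saddle point. For the pair at the methylene end, the optimised structure has C7-C5 measuring 2.37 Å at the transition state. The forecast of 2.20 Å for C7-C5 proved 0.17 Å too short. The other pair needs the same check, and the calculation finds C9-C4 measuring 2.72 Å. The forecast of 2.60 Å for C9-C4 proved 0.12 Å too short, which counts as a hit. And where do those two distances end up? The finished ring has C7-C5 measuring 1.50 Å at the product end of the path and C9-C4 measuring 1.52 Å.

Does a distance tell how much bond exists at that point? A sceptic asks for a bond order as well. Bond orders are Wiberg bond orders in the IAO basis and charges are IAO charges, at B3LYP-D3(BJ)/def2-SVP. Across the forming pairs the saddle point has a C7-C5 bond order of 0.26 at the transition state and a C9-C4 bond order of 0.12. What of the bonds that were there from the start? The framework of partner A has a C9-N8 bond order of 1.40 and a C7-N8 bond order of 1.29, and the triple bond of partner B has a C4-C5 bond order of 2.58. How much of the whole change do the forming pairs represent at this point? C7-C5 has made 21% of its change in bond order, and C9-C4 has made 10% of its change in bond order. On average the two forming bonds stand at 15% of their change in bond order, with a synchronicity of 0.63 at the transition state. The blind forecast that the transition state would be early holds: the transition state is early.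

What of the path as a whole? Along the path the bonds change in one stage. Along the path C9-C4 lags behind C7-C5.

Has charge moved from one partner to the other by the saddle point? Partner A has given up 0.24 e of charge at the transition state, and partner B has taken up 0.24 e of charge at the transition state. Which frontier pairing stands closer in energy? The gap from the HOMO of partner B to the LUMO of partner A at B3LYP-D3(BJ)/def2-SVP, 6.9 eV, is larger than the gap from the HOMO of partner A to the LUMO of partner B at B3LYP-D3(BJ)/def2-SVP, 2.6 eV.

Now comes the question of cost, and a cost means little until its footing is named: here the level is ωB97M-V/def2-TZVP//B3LYP-D3(BJ)/def2-SVP in the gas phase, energies are told in enthalpy and a barrier is measured from the complex of the two partners, save where something else is named. What does it take to bend the two partners into their shapes at the saddle point? The electronic distortion energy of partner A at B3LYP-D3(BJ)/def2-SVP in the gas phase, 5.3 kcal/mol, and that of partner B, 4.4 kcal/mol, are about the same. What stands against that bill? The two distorted partners meet with an electronic interaction energy of -16.7 kcal/mol between the two distorted partners at the transition state at B3LYP-D3(BJ)/def2-SVP in the gas phase.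

What does the complete step amount to between its two ends? The calculation gives a reaction energy of -80.2 kcal/mol in enthalpy between the minima at the two ends of the path at ωB97M-V/def2-TZVP//B3LYP-D3(BJ)/def2-SVP in the gas phase.

One question remains, and it is the height of the pass itself. From the complex, the step has a barrier of 3.4 kcal/mol in enthalpy above the complex of the two partners at ωB97M-V/def2-TZVP//B3LYP-D3(BJ)/def2-SVP in the gas phase. The blind forecast of 10.0 kcal/mol for the barrier in enthalpy above the complex of the two partners at ωB97M-V/def2-TZVP//B3LYP-D3(BJ)/def2-SVP in the gas phase proved 6.6 kcal/mol too high.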